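I read the drawings before anything else. The reactants are `[O:2]=[CH:8][CH2:7]O` and `[CH3:6][CH2:3][CH2:5][OH:12]`. In the aldehyde, C8 carries the carbonyl oxygen O2, and its neighbour C7 carries a hydroxyl group and the hydrogen H7. In the alcohol, C5 carries the hydroxyl oxygen O12 with H12 on it. C3 is the middle carbon. C6 is the methyl carbon, and H6 is one of its hydrogens.

Two ways are drawn for this pair. I write channel 2 down: `O[CH2:7][CH:8]=[O:2].C[CH2:3][CH2:5][OH:12]>>O/[CH:7]=[CH:8]\[OH:2].[O:12]=[CH2:5].C[CH3:3]`. Here C7-H7 breaks, O12-H12 breaks and C5-C3 breaks. H7-C3 forms and O2-H12 forms. The products are an enediol, formaldehyde and ethane. The reacting atoms form a ring of eight atoms at the saddle point.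

Now channel 1: `OC[CH:8]=[O:2].O[CH2:5][CH2:3][CH3:6]>>[CH2:6]=[CH2:3].OC[CH:8]([OH:2])[CH2:5]O`. Here C5-C3 breaks and C6-H6 breaks. C8-C5 forms and O2-H6 forms. The products are ethene and a triol. The ring of reacting atoms has six members.

Both channels share two things in the drawings. The bond C5-C3 breaks in each, and O2 takes up a hydrogen in each. The hydrogen comes off oxygen in one drawing and off carbon in the other. My questions are these. How far has each bond come at each saddle point? How evenly do the bonds change? How high is each barrier?

I need a yardstick for the bonds: by bond order is meant the Wiberg bond order in the IAO basis, at B3LYP-D3(BJ)/def2-SVP on the data set's geometries.

I take channel 2. On the two bonds that break at carbon: C7-H7 has made 59% of its change in bond order at the transition state of channel 2, and C5-C3 has made 58% of its change in bond order. Side by side, at the transition state of channel 2, C7-H7 and C5-C3 are about equally far along. The new bond to C3 comes next: H7-C3 has made 45% of its change in bond order at the transition state of channel 2. Then the hydrogen between the two oxygens: O12-H12 has made 29% of its change in bond order, and O2-H12 has made 27% of its change in bond order. Setting the carbon skeleton against that hydrogen, at the transition state of channel 2, C5-C3 is further along than O12-H12, and at the transition state of channel 2, C7-H7 is further along than O2-H12. Over the whole ring, on average the several forming and breaking bonds stand at 44% of their change in bond order at the transition state of channel 2.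

I turn to channel 1. On the two breaking bonds: C5-C3 has made 64% of its change in bond order at the transition state of channel 1, and C6-H6 has made 43% of its change in bond order. On the two forming bonds: C8-C5 has made 45% of its change in bond order, and O2-H6 has made 36% of its change in bond order. I note that C5-C3 is further along than O2-H6 at the transition state of channel 1, and that at the transition state of channel 1, C6-H6 is less advanced than C5-C3. Over this ring, on average the four forming and breaking bonds stand at 47% of their change in bond order at the transition state of channel 1.

Where do the two saddle points stand? In the calculation the transition state is central in both channels. How evenly do the bonds change? Here the synchronicity at the transition state of channel 2, 0.82, is smaller than that at the transition state of channel 1, 0.88.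

Now I need energies, and I fix the convention: energies are given in electronic energy at B3LYP-D3/TZVP in the gas phase, unless something else is named, and a barrier is counted from the separate reactants, each as the data set optimised it on its own. The energies are the RGD1 data set's own, at B3LYP-D3/TZVP; the set assigned each saddle point to its reaction with a trained classifier and reports no path followed from any of them at a DFT level; bond orders and charges are ours, at B3LYP-D3(BJ)/def2-SVP on the data set's geometries.

I look at the two product sides, and the reaction energy in electronic energy at B3LYP-D3/TZVP in the gas phase (between the molecules of the two sides, each as the data set optimised it on its own) on channel 1, 13.2 kcal/mol, is lower than that on channel 2, 27.4 kcal/mol.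

The barriers remain, and from channel 1 to channel 2 the barrier in electronic energy at B3LYP-D3/TZVP in the gas phase (above the separate reactants, each as the data set optimised it on its own) goes down by 16.7 kcal/mol, from 92.8 kcal/mol to 76.1 kcal/mol. The computed verdict: channel 2 has the lower barrier of the two channels told here.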